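`CC[CH:8]=[N+:7]=[N-:3].C[C:5]1=[CH:2]C1`

Two bonds have to be made in this step: C8-C5 forms and N3-C2 forms. No bond on the list of changes breaks. The partners are `CC[CH:8]=[N+:7]=[N-:3]`, in which C8, N7 and N3 stand in a row with a formal positive charge on N7 and a formal negative charge on N3, and `C[C:5]1=[CH:2]C1`, whose double bond C5-C2 lies inside a ring of three carbon atoms, with a methyl group on C5. As drawn, C8-N7 drops to a single bond and C5-C2 drops to a single bond. The product `CC[C@@H:8]1[N:7]=[N:3][C@H:2]2C[C@@:5]12C` holds a new ring built from C8, N7, N3, C2 and C5, joined to the old carbon ring along C5-C2. At the transition state the reacting atoms form a ring of five atoms.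

How high is the saddle point, and from which starting point is the height counted? One convention is needed before any energy is quoted: unless something else is named, an energy here is an electronic energy at ωB97M-V/def2-TZVP on geometries from B3LYP-D3(BJ)/def2-SVP in the gas phase, and a barrier is counted from the separated molecules. With that convention the calculation gives a 10.2 kcal/mol barrier in electronic energy above the separated molecules at ωB97M-V/def2-TZVP//B3LYP-D3(BJ)/def2-SVP in the gas phase.

The two molecules can also meet in a complex on the way to the saddle point, and this complex is a second starting point. From there the computed climb is a 13.2 kcal/mol barrier in electronic energy above the complex of the two partners at ωB97M-V/def2-TZVP//B3LYP-D3(BJ)/def2-SVP in the gas phase. How far apart do the two zeros lie at the level that produced the geometries? There, counted from the complex of the two partners the barrier in electronic energy at B3LYP-D3(BJ)/def2-SVP in the gas phase is 4.1 kcal/mol higher than counted from the separated molecules. Keep basis-set superposition in mind: with a double-zeta basis, partners that sit close use each other's basis functions, so the complex and the saddle point both come out a few kcal/mol too low relative to the separated molecules.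

What do other levels give for the same geometries? Side by side, keeping the structures of the saddle point and of the minima on both sides as B3LYP-D3(BJ)/def2-SVP gave them, the barrier in electronic energy above the separated molecules in the gas phase is 6.9 kcal/mol at B3LYP-D3(BJ)/def2-SVP, 9.4 kcal/mol at B3LYP-D3(BJ)/def2-TZVP, 6.5 kcal/mol at PBE0-D3(BJ)/def2-SVP and 10.2 kcal/mol at ωB97M-V/def2-TZVP. Each shift is then counted against the geometry's own level. For the change of basis set, in electronic energy in the gas phase, the change from B3LYP-D3(BJ)/def2-SVP to B3LYP-D3(BJ)/def2-TZVP//B3LYP-D3(BJ)/def2-SVP raises the barrier, counted from the separated molecules, by 2.5 kcal/mol. For the change of functional, in electronic energy in the gas phase, the change from B3LYP-D3(BJ)/def2-SVP to PBE0-D3(BJ)/def2-SVP//B3LYP-D3(BJ)/def2-SVP moves the barrier, counted from the separated molecules, by 0.4 kcal/mol, which counts as about the same.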